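What happens to the atoms in the step `F[C:6][F:3].CC(C)(C(F)(F)F)[C:5]#[CH:4]>>CC(C)(C(F)(F)F)[C:5]1=[CH:4][C:6]1(F)[F:3]`, and what barrier does the calculation give for it? The carbene `F[C]F` has a central carbon, C6, that carries two fluorine atoms, F3 and one unlabelled, and no other substituent. The alkyne `[CH:4]#[C:5]C(C)(C)C(F)(F)F` has a terminal carbon, C4, which bears one hydrogen, and an internal carbon, C5, which bears a quaternary carbon. Two methyl groups and a trifluoromethyl group sit on that quaternary carbon, which carries no hydrogen and links all three groups to C5. The step drawn here, read from left to right, is an addition of a singlet carbene to an alkyne (a cyclopropene forms). Two new carbon-carbon bonds both end at C6: C6-C4 forms, and C6-C5 forms. C4-C5, drawn triple in the alkyne, is drawn double in the product, where C4, C5 and C6 make up a three-membered ring. In that ring C6 now bears two ring bonds and two fluorine atoms, C4 a hydrogen, and C5 the quaternary carbon. Barriers from the separated molecules, in electronic energy, in the gas phase, on geometries optimised at B3LYP-D3(BJ)/def2-SVP. 2.8 kcal/mol at B3LYP-D3(BJ)/def2-SVP, 11.9 kcal/mol at ωB97M-V/def2-TZVP: this step's barrier moves by +9.1 kcal/mol between the two. Computed alike, 112 steps of its class show a median move of +6.8 kcal/mol; eight of ten moves range from +5.8 kcal/mol to +7.5 kcal/mol: this step lies over the upper end of that span. The ωB97M-V/def2-TZVP barrier of a next step computed alike is estimated from its B3LYP-D3(BJ)/def2-SVP barrier by adding the class's median, and 1.0 kcal/mol is the allowance: eight of ten or more of the steps counted came within the allowance. By themselves this step's two barriers differ by 9.1 kcal/mol; with the median added the sum reads 9.6 kcal/mol and misses by 2.3 kcal/mol: outside the allowance. The 112 steps counted include this step.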